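`FC(F)(F)/[CH:3]=[CH:1]/[CH:6]=[CH2:8].CN(C)C(=O)C[CH:9]=[O:5]`

The ring in which the bonds change has six atoms, C3, C1, C6, C8, C9 and O5, and the step that brings them together is drawn as `FC(F)(F)/[CH:3]=[CH:1]/[CH:6]=[CH2:8].CN(C)C(=O)C[CH:9]=[O:5]>>CN(C)C(=O)C[C@@H:9]1[CH2:8][CH:6]=[CH:1][C@@H:3](C(F)(F)F)[O:5]1`. As drawn, from left to right, this step is a hetero-Diels-Alder reaction of a diene with a heterodienophile. Read from the structures, two bonds form: C8-C9 joins the methylene end of the diene to the aldehyde carbon, and C3-O5 joins the carbon that bears the trifluoromethyl group to the aldehyde oxygen. In the same step C6-C1 rises to a double bond, while C8-C6, C1-C3 and C9-O5 each drop to a single bond. The dimethylamide group stays outside the ring, one methylene away from C9. The transition state of this ring is exo in the calculation.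

How high does that saddle point stand? From which starting point is its height counted, and how far does the number move when the method or the medium is changed?

Unless the sentence names something else, read every energy as electronic energy at ωB97M-V/def2-TZVP on geometries from B3LYP-D3(BJ)/def2-SVP in the gas phase and every barrier as measured from the separated molecules. For the saddle point of this step the calculation arrives at a barrier that comes to 23.4 kcal/mol above the separated molecules, in electronic energy at ωB97M-V/def2-TZVP//B3LYP-D3(BJ)/def2-SVP in the gas phase.

Two partners offer a second starting point, the complex that they form at the reactant end of the path. From that minimum the same saddle point carries a barrier that comes to 28.0 kcal/mol above the complex of the two partners, in electronic energy at ωB97M-V/def2-TZVP//B3LYP-D3(BJ)/def2-SVP in the gas phase. How far apart do the two zeros lie on the level of the geometries? Counted from the complex of the two partners the barrier in electronic energy at B3LYP-D3(BJ)/def2-SVP in the gas phase is 8.5 kcal/mol higher than counted from the separated molecules. One caution: in a basis of this size each partner borrows the other's basis functions once the two are close, which lowers the complex and the transition state by a few kcal/mol against the separated molecules (basis-set superposition).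

The next variation leaves the structures untouched and changes only the method behind the energy. Keeping the structures of the saddle point and of the minima on both sides as B3LYP-D3(BJ)/def2-SVP gave them, the barrier in electronic energy above the separated molecules in the gas phase is 15.8 kcal/mol at B3LYP-D3(BJ)/def2-SVP, 26.4 kcal/mol at B3LYP/6-31G(d), 24.0 kcal/mol at M06-2X/def2-TZVP, 14.3 kcal/mol at PBE0-D3(BJ)/def2-SVP and 23.4 kcal/mol at ωB97M-V/def2-TZVP. Each of these values can also be put as a distance from the level of the geometries. First, with B3LYP-D3(BJ)/def2-SVP as the reference, B3LYP/6-31G(d)//B3LYP-D3(BJ)/def2-SVP gives a barrier, counted from the separated molecules, that is 10.6 kcal/mol higher, in electronic energy in the gas phase. Next, with B3LYP-D3(BJ)/def2-SVP as the reference, M06-2X/def2-TZVP//B3LYP-D3(BJ)/def2-SVP gives a barrier, counted from the separated molecules, that is 8.2 kcal/mol higher, in electronic energy in the gas phase. The third entry runs the other way: with B3LYP-D3(BJ)/def2-SVP as the reference, PBE0-D3(BJ)/def2-SVP//B3LYP-D3(BJ)/def2-SVP gives a barrier, counted from the separated molecules, that is 1.5 kcal/mol lower, in electronic energy in the gas phase.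

Continuum media come last, each set against the gas phase. One pair of models concerns the first solvent: going from the gas phase to a conductor-like polarizable continuum model of toluene at B3LYP-D3(BJ)/def2-SVP, in electronic energy, raises the barrier, counted from the separated molecules, by 1.7 kcal/mol, and going from the gas phase to the SMD (solvation model based on density) continuum model of toluene at B3LYP-D3(BJ)/def2-SVP, in electronic energy, raises the barrier, counted from the separated molecules, by 2.1 kcal/mol. The second pair concerns the other solvent: going from the gas phase to a conductor-like polarizable continuum model of acetonitrile at B3LYP-D3(BJ)/def2-SVP, in electronic energy, raises the barrier, counted from the separated molecules, by 3.0 kcal/mol, and going from the gas phase to the SMD (solvation model based on density) continuum model of acetonitrile at B3LYP-D3(BJ)/def2-SVP, in electronic energy, raises the barrier, counted from the separated molecules, by 2.9 kcal/mol.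

Where does the step lead, once both new bonds stand in the six-membered ring of the product? The path has a reaction energy that comes to -16.9 kcal/mol between the minima at the two ends of the path, in electronic energy at B3LYP-D3(BJ)/def2-SVP in the gas phase. The step has a reaction energy that comes to -20.7 kcal/mol between the minima at the two ends of the path, in electronic energy at ωB97M-V/def2-TZVP//B3LYP-D3(BJ)/def2-SVP in the gas phase.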